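`COC(=O)C[C@H]1CC[C:3](=[O:2])[C@H]1CC1CCCCC1.[RuH:6]<-1<-2<-3<-4<-5<-6(<-[cH]7[c]1([cH]5[c]2(C)[cH]3[c]74C)C)[O]CC[NH:4]6C`

The organic partner is a cyclopentanone, held at its ketone, C3-O2, by the ruthenium complex beside it: `COC(=O)C[C@H]1CC[C:3](=[O:2])[C@H]1CC1CCCCC1.[RuH:6]<-1<-2<-3<-4<-5<-6(<-[cH]7[c]1([cH]5[c]2(C)[cH]3[c]74C)C)[O]CC[NH:4]6C>>COC(=O)C[C@H]1CC[C@@H:3]([OH:2])[C@H]1CC1CCCCC1.[Ru:6]<-1<-2<-3<-4<-56([O]CC[N:4]6C)<-[c]6([cH]1[c]5([cH]4[c]3([cH]62)C)C)C`. A cyclohexylmethyl group hangs on the ring carbon beside C3, and a methyl acetate arm sits on the next ring carbon along.

OrbMol v2 (a neural network potential) supplied both energies and geometries. An arrow marks a ligand atom that lends electrons to the metal, and neighbouring carbons with arrows are held side-on as one unit. At the start Ru6 holds mesitylene and an amino alkoxide. The arene is a benzene ring with methyl groups on alternate carbons, and all of its ring carbons hold Ru6. The other ligand closes a chelate ring through an oxygen and N4, with an ethylene bridge between them. N4 carries a methyl group and H4, and H6 sits on Ru6.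

The step is the reduction of a carbonyl group by a ruthenium hydride and the amine bound beside it. As drawn, C3-H6 and O2-H4 form while Ru6-H6 and N4-H4 break. The organic product is a cyclopentanol with its ester untouched, and C3 is now a stereocentre. The two molecules lie together as one complex at the start and at the end. This is one step of the cycle, from a complex treated as formed.

The drawing leaves several questions open. How far along are H6 and H4 at the transition state? Does the chelate stay on the metal, and how long is C3-O2 by then? Does each hydrogen travel along a straight path? Do the two cross in a single stretch? What does the crossing cost?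

No bond lengths are given for the start and the end, as too few were checked. C3-H6 is 1.22 Å at the saddle point, and Ru6-H6 is 1.91 Å in the transition state. O2-H4 comes to 1.32 Å at the transition state, while N4-H4 stands at 1.18 Å in the transition state. At the saddle point the hydride lies nearer to carbon than to the metal but still bridges both, and the proton is on the move. At the transition state Ru6-N4 stands at 2.10 Å, and O2-C3 is 1.32 Å at the saddle. At the saddle point the angle Ru6-H6-C3 comes to 150°, and the angle N4-H4-O2 is 172° at the transition state. A stop on the way, at an ion pair in which only the hydride has moved, is not ruled out by this method, and it would mean a second saddle point.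

Now the energies. OrbMol v2 aims to copy ωB97M-V/def2-TZVPD; a small network taught at this level on similar steps corrected the electronic energies. Zero-point energy is not part of the electronic energies, and a hydrogen moves in this step. Gas-phase electronic energy is meant, counted from the first minimum. The path climbs to a saddle point 15.8 kcal/mol above the start. Only one starting arrangement and conformer of the partners was followed. The step ends 6.3 kcal/mol above its start, and that gives a return barrier of 9.5 kcal/mol.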